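In the reactant `CC(N)(N)[C:5](=[O:7])[CH2:4][OH:9]` the carbonyl carbon C5 stands between two different neighbours. On one side sits a quaternary carbon that bears a methyl group and two amino groups. On the other side sits C4, a methylene carbon that carries the hydroxyl group made of O9 and H9. The carbonyl oxygen O7 and the hydroxyl oxygen O9 are thus attached to adjacent carbons. The product `CC(N)(N)[CH:5]([OH:7])[CH:4]=[O:9]` keeps the same skeleton and has the two functions exchanged: C5 now carries a hydroxyl group and a hydrogen, and C4 is an aldehyde carbon. Two hydrogens must therefore move. C4-H4 breaks and C5-H4 forms, which carries H4 from one carbon to the next. O9-H9 breaks and O7-H9 forms, which carries H9 from one oxygen to the other. Along with this, C4-O9 rises to a double bond and C5-O7 drops to a single bond. The reacting atoms form a ring of six atoms at the transition state.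

From the structures alone the forecaster reasoned that the two transfers would not be equivalent. It reasoned that the shift of H9 between the two oxygens should be the easy motion, and that the negative character left on O9 would push H4 away from C4 toward C5. The forecaster therefore expected O9-H9 to change before C5-H4. The migration of H4 between neighbouring carbons was expected to be the hard part, and the forecaster thought that nothing in a neutral molecule would stabilise it, so the barrier should be high. The forecaster judged that H4 would be shared about evenly between C4 and C5 at the saddle point, so that the transition state would be central. With the transfer of H9 expected to be finished beforehand, the path should divide into two stages.

The path is now followed from the reactant end, under two conventions. For the energies, the level is B3LYP-D3(BJ)/def2-SVP in the gas phase and the energies are given in electronic energy, unless something else is named; a barrier is counted from the minimum at the reactant end of the path. For the bonds, bond orders are Wiberg bond orders in the IAO basis and charges are IAO charges. The place to look in the opening part of the stretch is H9 between its two oxygens, next to H4 between its two carbons: 24% into the stretch of the path in which the bonds change, the electronic energy at B3LYP-D3(BJ)/def2-SVP in the gas phase stands at 24.9 kcal/mol above the minimum at the reactant end of the path; C5-H4 is 1.73 Å long (bond order 0.10), O7-H9 is 1.41 Å long (0.25), C4-H4 is 1.20 Å long (0.76), O9-H9 is 1.11 Å long (0.62). The sequence of the two transfers is then settled: the blind forecast that O9-H9 would change before C5-H4 along the path holds: along the path O9-H9 changes before C5-H4. For the two bonds to H9 themselves, along the path O9-H9 and O7-H9 change together.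

Where does the top of the path lie? In the calculation, the transition state comes at 47% of the stretch of the path in which the bonds change. The blind forecast that the transition state would be central holds: judged by how far the bond changes have come, the transition state is central. The energy of that saddle point corresponds to a barrier of 42.3 kcal/mol in electronic energy above the minimum at the reactant end of the path at B3LYP-D3(BJ)/def2-SVP in the gas phase. A single-point energy on the same geometry yields a barrier of 44.4 kcal/mol in electronic energy above the minimum at the reactant end of the path at ωB97M-V/def2-TZVP//B3LYP-D3(BJ)/def2-SVP in the gas phase. As for the height, the blind forecast of 52.0 kcal/mol for the barrier in electronic energy above the minimum at the reactant end of the path at B3LYP-D3(BJ)/def2-SVP in the gas phase lies 9.7 kcal/mol over the calculated value.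

Beyond the saddle point the thing to watch is how H4 settles on C5 and what remains of its link to C4. Close to the product end, 98% into the stretch of the path in which the bonds change, the electronic energy at B3LYP-D3(BJ)/def2-SVP in the gas phase stands at 13.5 kcal/mol above the minimum at the reactant end of the path; C5-H4 is 1.14 Å long (bond order 0.83), O7-H9 is 0.99 Å long (0.77), C4-H4 is 1.87 Å long (0.05), O9-H9 is 1.77 Å long (0.09). On the overall form of the path, the blind forecast that the path would run in two stages does not hold: the path runs in one stage.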